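The ring of five reacting atoms at the saddle point of `CC(=O)/[CH:7]=[N+:8](/C)[O-:1].C[C:9](C)=[CH:2]CC#N>>CC(=O)[C@H:7]1[N:8](C)[O:1][C@@H:2](CC#N)[C:9]1(C)C` runs O1, N8, C7, C9, C2 and back to O1. The step drawn here, read from left to right, is a 1,3-dipolar cycloaddition of a nitrone to an alkene.

Which bonds must change to close that ring? The drawing settles this. C7-C9 forms between the nitrone carbon that bears the acetyl group and the alkene carbon that bears two methyl groups. O1-C2 forms between the nitrone oxygen and the alkene carbon that bears the cyanomethyl group. C7-N8 drops to a single bond, and C9-C2 drops to a single bond. The formal charges on N8 and O1 are gone in the product.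

What shape does the saddle point take, and where was it found? It is exo, with the cyanomethyl group as the reference group, and s-trans at the carbonyl group on C7. The saddle point and the minima on both sides were optimised at B3LYP-D3(BJ)/def2-SVP, and every other level here is a single point on those geometries.

How high is the barrier at the level of the geometry? The level is B3LYP-D3(BJ)/def2-SVP in the gas phase, the energies are given in electronic energy and a barrier is counted from the separated molecules, unless something else is named. In the calculation, the climb to the saddle point comes out as a barrier of 10.5 kcal/mol in electronic energy above the separated molecules at B3LYP-D3(BJ)/def2-SVP in the gas phase.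

What barrier do the single points give on the same structures? The first of them yields a barrier of 23.6 kcal/mol in electronic energy above the separated molecules at B3LYP/6-31G(d)//B3LYP-D3(BJ)/def2-SVP in the gas phase. Next stands a barrier of 12.1 kcal/mol in electronic energy above the separated molecules at M06-2X/6-31G(d)//B3LYP-D3(BJ)/def2-SVP in the gas phase. The third gives a barrier of 16.8 kcal/mol in electronic energy above the separated molecules at M06-2X/def2-TZVP//B3LYP-D3(BJ)/def2-SVP in the gas phase.

And the energy of the whole step, from the molecules on the left to the product? The level of the geometry returns a reaction energy that comes to -27.1 kcal/mol in electronic energy between the separate, relaxed molecules of the two sides at B3LYP-D3(BJ)/def2-SVP in the gas phase. The first single point yields a reaction energy that comes to -16.3 kcal/mol in electronic energy between the separate, relaxed molecules of the two sides at B3LYP/6-31G(d)//B3LYP-D3(BJ)/def2-SVP in the gas phase. Next stands a reaction energy that comes to -38.2 kcal/mol in electronic energy between the separate, relaxed molecules of the two sides at M06-2X/6-31G(d)//B3LYP-D3(BJ)/def2-SVP in the gas phase. The third gives a reaction energy that comes to -31.3 kcal/mol in electronic energy between the separate, relaxed molecules of the two sides at M06-2X/def2-TZVP//B3LYP-D3(BJ)/def2-SVP in the gas phase.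

How far does each single-point barrier lie from the barrier at the level of the geometry? For the first, with B3LYP-D3(BJ)/def2-SVP as the reference, B3LYP/6-31G(d)//B3LYP-D3(BJ)/def2-SVP gives a barrier, counted from the separated molecules, that is 13.1 kcal/mol higher, in electronic energy in the gas phase. For the second, with B3LYP-D3(BJ)/def2-SVP as the reference, M06-2X/6-31G(d)//B3LYP-D3(BJ)/def2-SVP gives a barrier, counted from the separated molecules, that is 1.6 kcal/mol higher, in electronic energy in the gas phase. For the third, with B3LYP-D3(BJ)/def2-SVP as the reference, M06-2X/def2-TZVP//B3LYP-D3(BJ)/def2-SVP gives a barrier, counted from the separated molecules, that is 6.3 kcal/mol higher, in electronic energy in the gas phase.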